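`FC(F)(F)[C:2]#[N+:3][S-:6].CC[C:7](C1CC1)=[O:5]`

A trifluoromethyl group sits on C2, the carbon at one end of the chain of C2, N3 and S6 in the first reactant, and an ethyl group and a cyclopropyl group sit on C7, the carbonyl carbon of the second reactant. The step as drawn is `FC(F)(F)[C:2]#[N+:3][S-:6].CC[C:7](C1CC1)=[O:5]>>CC[C@@:7]1(C2CC2)[C:2](C(F)(F)F)=[N:3][S:6][O:5]1`.

As drawn, from left to right, this step is a 1,3-dipolar cycloaddition of a nitrile sulfide to a carbonyl group. This way round is one of two ways in which these two partners could add; calculation alone does not settle which way such partners take in an experiment.

The first reactant is a neutral molecule drawn with separated formal charges, plus on N3 and minus on S6, and with a triple bond between C2 and N3. The second reactant is a ketone, with its oxygen O5 double-bonded to C7. The product is one neutral molecule built on a five-membered ring. The labelled atoms C2, N3, S6, O5 and C7 make up that ring, in that order. Two bonds are new on the product side: C2-C7 forms between the two carbons, and S6-O5 forms between the sulfur of the first reactant and the carbonyl oxygen. The drawing loses no atom, and what is gone is one bond from each of the two multiple bonds. C2-N3, triple on the left, is drawn double on the right, and C7-O5 drops to a single bond. The product carries neither of the formal charges on N3 and S6. C7 becomes a stereocentre, drawn with one configuration.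

Energies, geometries and harmonic frequencies alike come from B3LYP-D3(BJ)/def2-SVP, gas phase; the two reaction energies told here are taken between the separate, relaxed molecules of the two sides, as the product side's energy less the reactant side's; throughout this class two molecules become one; each species counts as an ideal gas at 1 atm, 298.15 K. This step's reaction energy is -18.7 kcal/mol in electronic energy and -0.6 kcal/mol in free energy: a correction of +18.1 kcal/mol. +16.2 kcal/mol is the entropy term by itself: two freely moving molecules have become one, which trades translation and rotation for vibration; the rest of the correction, +1.9 kcal/mol, is zero-point energy and thermal enthalpy. Whatever the class, over 22,021 computed steps in which two molecules become one, the largest with 28 non-hydrogen atoms, the correction has a median of +18.1 kcal/mol, and four in five lie between +16.1 kcal/mol and +19.7 kcal/mol; where no class is known, add 18.1 kcal/mol to the electronic reaction energy and keep a margin of 2.0 kcal/mol. That count is mostly of cycloadditions, though, and a whole class of any kind can lie outside its margin, often at about 15 kcal/mol. Counting this class alone, 63 steps give a median correction of +17.1 kcal/mol, four in five between +15.7 kcal/mol and +18.1 kcal/mol; this step lies at the upper end of that range. For a further step of the class: add 17.1 kcal/mol to its electronic reaction energy to obtain the one in free energy; margin 1.4 kcal/mol, that range's farthest reach from its median; the margins told here describe the correction's spread, not the reaction energy's accuracy. On this step the rule by the count of molecules gives -0.6 kcal/mol, which is the computed value to the tenth. By the class's rule the estimate is -18.7 kcal/mol plus 17.1 kcal/mol, or -1.6 kcal/mol: a gap of 1.0 kcal/mol to the computed -0.6 kcal/mol, inside that rule's margin of 1.4 kcal/mol; of the two the rule by the count of molecules lands nearer. B3LYP-D3(BJ)/def2-SVP puts this step's electronic reaction energy too high: on the same geometries ωB97M-V/def2-TZVP gives -30.7 kcal/mol.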